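The bonds to watch in `CO[C:1]1=[C:8](c2ccccn2)[CH2:7][S:9](=O)(=O)[CH2:4]1>>CO[C:1]([C:8](c1ccccn1)=[CH2:7])=[CH2:4].O=[S:9]=O` are C7-S9 and C4-S9. Both break, and no new link between separate atoms is drawn. Count the ring of the starting material: C1, C8, C7, S9 and C4, five atoms, with two oxygens on the sulfur, the methoxy group on C1 and the pyridine ring on C8. C7 and C4 are the two methylene carbons on either side of S9, and each ends up as a methylene end of `[CH2:4]=[C:1](OC)[C:8](=[CH2:7])c1ccccn1`. The carbon frame has to redraw its double bonds: C7-C8 rises to a double bond, C1-C4 rises to a double bond, and C8-C1 drops to a single bond. Sulfur leaves with both of its oxygens as `O=S=O`.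

The step drawn here, read from left to right, is a cheletropic loss of sulfur dioxide from a 3-sulfolene to a diene.

A synthetic chemist reading a paper wants a number to quote for a step like this. How high is the barrier? And how far does that number differ from one level to another?

All the numbers below rest on one set of structures: the saddle point and the minima on both sides were optimised at B3LYP-D3(BJ)/def2-SVP, and each other level is a single point on those geometries. The level is B3LYP-D3(BJ)/def2-SVP in the gas phase and the energies are given in electronic energy, unless something else is named; a barrier is counted from the reactant at its lowest located minimum.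

The geometry's own level gives a 20.8 kcal/mol barrier in electronic energy above the reactant at its lowest located minimum at B3LYP-D3(BJ)/def2-SVP in the gas phase. The first single point comes to a 21.2 kcal/mol barrier in electronic energy above the reactant at its lowest located minimum at B3LYP/def2-SVP//B3LYP-D3(BJ)/def2-SVP in the gas phase. The next functional comes with two basis sets, and the first of that pair gives a 30.4 kcal/mol barrier in electronic energy above the reactant at its lowest located minimum at M06-2X/6-31G(d)//B3LYP-D3(BJ)/def2-SVP in the gas phase. Its partner gives a 28.4 kcal/mol barrier in electronic energy above the reactant at its lowest located minimum at M06-2X/6-311+G(d,p)//B3LYP-D3(BJ)/def2-SVP in the gas phase. The final single point comes to a 33.4 kcal/mol barrier in electronic energy above the reactant at its lowest located minimum at PBE0-D3(BJ)/def2-TZVP//B3LYP-D3(BJ)/def2-SVP in the gas phase.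

What about the far end of the path, where the diene and sulfur dioxide stand apart from each other?

The geometry's own level gives a 10.1 kcal/mol reaction energy in electronic energy between the separate, relaxed molecules of the two sides at B3LYP-D3(BJ)/def2-SVP in the gas phase. The first single point comes to a 3.5 kcal/mol reaction energy in electronic energy between the separate, relaxed molecules of the two sides at B3LYP/def2-SVP//B3LYP-D3(BJ)/def2-SVP in the gas phase. Then comes the pair, with a 16.6 kcal/mol reaction energy in electronic energy between the separate, relaxed molecules of the two sides at M06-2X/6-31G(d)//B3LYP-D3(BJ)/def2-SVP in the gas phase. Its second member gives a 13.7 kcal/mol reaction energy in electronic energy between the separate, relaxed molecules of the two sides at M06-2X/6-311+G(d,p)//B3LYP-D3(BJ)/def2-SVP in the gas phase. The final single point comes to a 27.1 kcal/mol reaction energy in electronic energy between the separate, relaxed molecules of the two sides at PBE0-D3(BJ)/def2-TZVP//B3LYP-D3(BJ)/def2-SVP in the gas phase.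

Now back to the barrier, the number a chemist quotes, with each single point set against the geometry's own level in the order used above.

Beginning with the first single point, in electronic energy in the gas phase, the change from B3LYP-D3(BJ)/def2-SVP to B3LYP/def2-SVP//B3LYP-D3(BJ)/def2-SVP moves the barrier, counted from the reactant at its lowest located minimum, by 0.3 kcal/mol, which counts as about the same. For the first of the pair, in electronic energy in the gas phase, the change from B3LYP-D3(BJ)/def2-SVP to M06-2X/6-31G(d)//B3LYP-D3(BJ)/def2-SVP raises the barrier, counted from the reactant at its lowest located minimum, by 9.6 kcal/mol. For its partner, in electronic energy in the gas phase, the change from B3LYP-D3(BJ)/def2-SVP to M06-2X/6-311+G(d,p)//B3LYP-D3(BJ)/def2-SVP raises the barrier, counted from the reactant at its lowest located minimum, by 7.6 kcal/mol. Finally, in electronic energy in the gas phase, the change from B3LYP-D3(BJ)/def2-SVP to PBE0-D3(BJ)/def2-TZVP//B3LYP-D3(BJ)/def2-SVP raises the barrier, counted from the reactant at its lowest located minimum, by 12.5 kcal/mol.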